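The groups at the reacting atoms can be read straight from the drawn reaction, `Brc1ccc([C:5]([CH:6]=[CH2:8])=[N+:9]=[N-:2])cc1>>Brc1ccc([C:5]2=[CH:6][CH2:8][N:2]=[N:9]2)cc1`. C5, the carbon of the diazo group, is bonded to three neighbours: the para-bromophenyl ring, C6 of the vinyl group, and the diazo nitrogen N9. It carries no hydrogen. C6 is the inner carbon of the vinyl group and bears one hydrogen. C8, the outer carbon of that group, is a methylene end with two hydrogens and no other substituent. N9 is the inner nitrogen of the diazo group and has the formal positive charge. N2 is the outer nitrogen, with the formal negative charge and no substituent at all. The bromine stands on the aryl ring, para to the ring carbon bonded to C5, and is attached to none of the reacting atoms.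

As drawn, from left to right, this step is a 1,5-electrocyclisation of a vinyldiazo compound to a 3H-pyrazole.

Followed along the labels, the chain of reacting atoms runs C8, C6, C5, N9, N2. Its two ends are C8 and N2, and these atoms carry the one new bond of the step: C8-N2 forms and closes the ring. No connection between atoms is lost in the drawing. The product holds a five-membered ring made of three carbons and two adjacent nitrogens. Going round that ring, C5 is bonded to C6 and to N9, C6 to C8, C8 to N2, and N2 to N9. C6-C5 rises to a double bond. C8-C6 drops to a single bond, and so does C5-N9. N9-N2 stands as a double bond in both drawings. The formal charges on N9 and N2 of the reactant are gone, and the product is drawn neutral throughout. C5 keeps the para-bromophenyl ring, C6 keeps its one hydrogen, and C8 keeps its two hydrogens as the methylene group of the ring, now with N2 as a neighbour. No bond of the aryl ring is among those that change.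

How far a bond has come means the share that it has made of its change in Wiberg bond order between the path's two ends; energies are electronic, at B3LYP-D3(BJ)/def2-SVP, in the gas phase, counted from the minimum at the reactant end of the path. The step has a barrier of 23.7 kcal/mol and a reaction energy of -8.8 kcal/mol. The saddle point in numbers: C8-N2 2.20 Å (bond order 0.44).

The 58 steps of its class, computed alike, have a median of 41% for how far the forming bond has come at the saddle point, and eight of ten lie between 38% and 43%; here it is 39%: this step lies at the lower edge of that span. Halved at the median of their reaction energies, -2.4 kcal/mol, these steps show a median of 40% at the saddle points of the half with the lower reaction energies and of 42% in the other half: in this class the bonds have come less far at the saddle points of the steps with the lower reaction energies; this step is of the half with the lower reaction energies. Three classes computed alike, in the order of their median reaction energies, each with that median and with the median of how far the bonds have come at its saddle points: a 1,3-dipolar cycloaddition of a nitrile imine to an alkene, 273 steps: -56.0 kcal/mol, 23%; a ring closure of an alpha-diazoimine to a 1,2,3-triazole, 54 steps: -22.4 kcal/mol, 20%; this step's class, 58 steps: -2.4 kcal/mol, 41%. At the more reliable ωB97M-V/def2-TZVP the median reaction energy for this step's class would be about -9 kcal/mol in place of -2.4 kcal/mol.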